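The step as drawn is `[CH:2]#[N+:5][NH-:4].Brc1ccc(C[C:9]#[CH:8])cc1>>Brc1ccc(C[c:9]2[nH:4][n:5][cH:2][cH:8]2)cc1`. In `[CH:2]#[N+:5][NH-:4]`, C2 bears one hydrogen and a triple bond to N5. N5 carries the formal plus charge, and its neighbour N4 bears one hydrogen and the formal minus charge. No other group sits on this molecule. In `[CH:8]#[C:9]Cc1ccc(Br)cc1`, the triple bond joins C8 and C9. C8 is the terminal carbon with one hydrogen, and C9 bears a methylene group, which leads on to a benzene ring with a bromine atom para to that methylene.

As drawn, from left to right, this step is a 1,3-dipolar cycloaddition of a nitrile imine to an alkyne.

Which bonds does the drawing ask for? C2-C8 forms and N4-C9 forms, and these join the two molecules at both of their ends. A five-membered ring closes as drawn, running through C9, N4, N5, C2 and C8. The methylene group stays on C9, next to N4 with its hydrogen, and that gives `Brc1ccc(Cc2ccn[nH]2)cc1`.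

Where was the saddle point found? It was optimised at B3LYP-D3(BJ)/def2-SVP, as were the minima on both sides, and at the saddle point the reacting atoms form a ring of five atoms. Each other level here is a single point on those structures. Two questions stay open: how high is the barrier at each level, and how far does each number differ from that of the geometry's own level?

The setting, unless another is named: electronic energy, B3LYP-D3(BJ)/def2-SVP, the gas phase, with a barrier measured from the separated molecules. How high is the saddle point, then? The calculation gives a 4.2 kcal/mol barrier above the separated molecules, in electronic energy at B3LYP-D3(BJ)/def2-SVP in the gas phase. For the step as a whole, it finds a -111.3 kcal/mol reaction energy between the separate, relaxed molecules of the two sides, in electronic energy at B3LYP-D3(BJ)/def2-SVP in the gas phase.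

What becomes of these numbers when only the basis set changes? On those geometries the calculation yields a 6.7 kcal/mol barrier above the separated molecules, in electronic energy at B3LYP-D3(BJ)/def2-TZVP//B3LYP-D3(BJ)/def2-SVP in the gas phase. For the whole step it yields a -103.1 kcal/mol reaction energy between the separate, relaxed molecules of the two sides, in electronic energy at B3LYP-D3(BJ)/def2-TZVP//B3LYP-D3(BJ)/def2-SVP in the gas phase. As for the shift, in electronic energy in the gas phase, the change from B3LYP-D3(BJ)/def2-SVP to B3LYP-D3(BJ)/def2-TZVP//B3LYP-D3(BJ)/def2-SVP raises the barrier, counted from the separated molecules, by 2.5 kcal/mol.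

Next stands M06-2X/def2-TZVP, which shares its basis set with the level before it. What does it give for this saddle point? On the same geometries there stands a 9.1 kcal/mol barrier above the separated molecules, in electronic energy at M06-2X/def2-TZVP//B3LYP-D3(BJ)/def2-SVP in the gas phase. The two sides of the step stand at a -108.7 kcal/mol reaction energy between the separate, relaxed molecules of the two sides, in electronic energy at M06-2X/def2-TZVP//B3LYP-D3(BJ)/def2-SVP in the gas phase. On the shift, in electronic energy in the gas phase, the change from B3LYP-D3(BJ)/def2-SVP to M06-2X/def2-TZVP//B3LYP-D3(BJ)/def2-SVP raises the barrier, counted from the separated molecules, by 4.9 kcal/mol.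

The remaining level, ωB97X-D/def2-SVP, shares its basis set with the geometry's own level. Which numbers belong to it? The saddle point comes out with a 7.0 kcal/mol barrier above the separated molecules, in electronic energy at ωB97X-D/def2-SVP//B3LYP-D3(BJ)/def2-SVP in the gas phase. The step as a whole comes out with a -119.9 kcal/mol reaction energy between the separate, relaxed molecules of the two sides, in electronic energy at ωB97X-D/def2-SVP//B3LYP-D3(BJ)/def2-SVP in the gas phase. Finally, in electronic energy in the gas phase, the change from B3LYP-D3(BJ)/def2-SVP to ωB97X-D/def2-SVP//B3LYP-D3(BJ)/def2-SVP raises the barrier, counted from the separated molecules, by 2.8 kcal/mol.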